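Which bonds have to be made and broken in `C[C:2](O)([CH:4]=O)[CH:5](C)C>>C[C:2](O)=[C:5](C)C.O=[CH2:4]`, and what does the barrier of that step come to? This step is classed by the bonds that change in it: a carbon-hydrogen bond forms, a carbon-carbon bond breaks, a carbon-hydrogen bond breaks and a carbon-carbon single bond becomes a double bond; the other members are steps that start from one molecule, taken from two public data sets and computed anew, that share this pattern. Of a structure only the changing bonds, and which of them have an atom in common, decide on membership; 10 non-hydrogen atoms is the largest member's size.

The reactant is one open-chain hydroxy aldehyde, and no ring is drawn on either side of the reaction. C2 carries four groups: a methyl group, a hydroxyl group, the formyl carbon C4 and the carbon C5. C4 bears one hydrogen of its own and a double bond to oxygen. C5 carries two methyl groups and the hydrogen H5. C4 and C5 are both bonded to C2, so H5 passes between two neighbours of one carbon: C5-H5 breaks and C4-H5 forms. C2-C4 breaks, which parts the formyl carbon from the chain, and C2-C5 rises to a double bond. At the saddle point the reacting atoms C2, C4, C5 and H5 form a ring of four atoms. One molecule gives two. The products are the enol `C[C:5](C)=[C:2](C)O`, in which C2 bears the hydroxyl and methyl groups and C5 two methyl groups across the new double bond, and formaldehyde `[CH2:4]=O`, whose carbon C4 now bears the former H5.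

Counted from the minimum at the reactant end of the path: electronic energies, gas phase, geometries from B3LYP-D3(BJ)/def2-SVP throughout. Between M06-2X/def2-TZVP and ωB97M-V/def2-TZVP this step's barrier moves by +0.1 kcal/mol: from 67.6 kcal/mol to 67.7 kcal/mol. Over 309 steps of the class, computed alike, that change has a median of +0.2 kcal/mol; its middle eight tenths run from -1.6 kcal/mol to +1.3 kcal/mol: this step lies inside that span. In the median the class hardly moves, by +0.2 kcal/mol: what matters is the allowance; take the barrier at M06-2X/def2-TZVP of a next step computed alike and add the median of its class; the barrier at ωB97M-V/def2-TZVP should lie within 1.8 kcal/mol of that: it held in eight of ten or more of these steps. With nothing added this step's barriers at M06-2X/def2-TZVP and at ωB97M-V/def2-TZVP lie 0.1 kcal/mol apart; with the median added the sum reads 67.8 kcal/mol and misses by 0.1 kcal/mol: within the allowance. This step is itself among the 309 steps counted.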